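The bonds that have to be made and broken can be read from the drawn reaction `[CH3:8][OH:3].C1CC1[N:5]=[CH2:2]>>[CH2:8]=[O:3].C1CC1[NH:5][CH3:2]`.

As drawn, from left to right, this step is an uncatalysed transfer of two hydrogens from an alcohol to an imine.

On the left, `[CH3:8][OH:3]` is methanol: C8 carries H8 and two further hydrogens, and O3 carries H3. Its partner `[CH2:2]=[N:5]C1CC1` is an imine, in which C2 is a methylene end doubly bonded to N5, and N5 bears a cyclopropyl group, a three-membered carbon ring. On the right stand formaldehyde, `[CH2:8]=[O:3]`, and the amine `[CH3:2][NH:5]C1CC1`, whose N5 bears the former H3, the cyclopropyl group and C2, now a methyl carbon holding the former H8. H8-C8 breaks and H8-C2 forms: H8 passes from carbon to carbon. O3-H3 breaks and H3-N5 forms: H3 passes from oxygen to nitrogen. C8-O3 rises to a double bond, and C2-N5 drops to a single bond.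

The geometries come from B3LYP-D3(BJ)/def2-SVP and stay the same at both levels; the comparison is of electronic energies in the gas phase; a reaction energy is the difference between the separate, relaxed molecules of the two sides. This step's reaction energy reads -0.7 kcal/mol at M06-2X/def2-TZVP and -2.2 kcal/mol at ωB97M-V/def2-TZVP, a shift of -1.5 kcal/mol. Over 168 counted steps of this class, the median shift is -1.2 kcal/mol, with eight of ten between -1.6 kcal/mol and -0.9 kcal/mol; among those counted, this step lies inside that span. On a further step of the class, the class's rule gives that step's reaction energy at ωB97M-V/def2-TZVP as the one at M06-2X/def2-TZVP less 1.2 kcal/mol, usually to within 0.4 kcal/mol, as far as that span reaches from the median; what the margin covers is the shift's spread among the counted steps, not the error of either level. Worked on this step, -0.7 kcal/mol less 1.2 kcal/mol makes -1.9 kcal/mol, where ωB97M-V/def2-TZVP gives -2.2 kcal/mol; the difference, 0.3 kcal/mol, is inside the margin.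

How often such an estimate holds was counted on some computed cases of the class; for further cases it may hold less often.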